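Bonds to make in `C[C:7](N[N:8]=[C:2]=O)=[O:3]>>C[C:7]12N[N:8]1[C:2](=O)[O:3]2`: C7-N8 and C2-O3 form, and C7-O3 and N8-C2 each drop to a single bond. The class of this step gathers steps that start from one molecule, drawn from two public data sets and recomputed alike, in each of which, as here, a carbon-nitrogen bond forms, a carbon-oxygen bond forms, a carbon-nitrogen double bond becomes a single bond and a carbon-oxygen double bond becomes a single bond. In the steps of one class the same bonds change and the same ones share an atom; the members have at most 8 non-hydrogen atoms. The reactant is an open chain of seven non-hydrogen atoms with no formal charges: an acetyl group sits on a nitrogen that carries one hydrogen and no label, and that nitrogen is bonded to N8, the nitrogen of an isocyanate group. C7 is the acetyl carbon, bearing a methyl group, the doubly bonded O3 and the unlabelled nitrogen. N8 is doubly bonded to C2, and C2 is doubly bonded to a terminal oxygen with no label. The one link between the pairs C7-O3 and N8-C2 is the unlabelled nitrogen. The product is a two-ring system: the new C7-N8 bond closes a three-membered ring with the unlabelled nitrogen, and the new C2-O3 bond closes a four-membered ring of C7, N8, C2 and O3, with C7-N8 shared by both rings. C7 now bears four single bonds, N8 three, O3 two, and C2 has single bonds to N8 and O3 beside its carbonyl oxygen. Counted from the minimum at the reactant end of the path: electronic energies, gas phase, geometries from B3LYP-D3(BJ)/def2-SVP throughout. From M06-2X/def2-TZVP to ωB97M-V/def2-TZVP this step's barrier goes from 60.4 kcal/mol to 58.2 kcal/mol: by -2.2 kcal/mol. Eight of ten of the 36 steps of its class computed alike show a move between -2.5 kcal/mol and -0.4 kcal/mol, with a median of -1.5 kcal/mol: this step lies inside that span. Take the barrier at M06-2X/def2-TZVP of a next step computed alike and add the median of its class; the barrier at ωB97M-V/def2-TZVP should lie within 1.1 kcal/mol of that: in the class itself that held for eight of ten or more of the steps. This step's own barriers, 60.4 kcal/mol at M06-2X/def2-TZVP and 58.2 kcal/mol at ωB97M-V/def2-TZVP, differ by 2.2 kcal/mol; the class's median added gives a sum of 58.9 kcal/mol, 0.7 kcal/mol away: within the allowance. The 36 steps counted include this step.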